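Question: for the ring closure between `CC(C)[N:5]=[N+:4]=[N-:8]` and `C[C:2]#[C:1]Br`, how does the computed barrier differ among five levels of theory when the structures are kept as one of them found them?

Two bonds have to be made: N5-C2 forms and N8-C1 forms. None is broken outright. The whole change, with labels on the reacting atoms, is `CC(C)[N:5]=[N+:4]=[N-:8].C[C:2]#[C:1]Br>>CC(C)[n:5]1[n:4][n:8][c:1](Br)[c:2]1C`. In the azide `CC(C)[N:5]=[N+:4]=[N-:8]`, N5 carries the isopropyl group, N4 is the middle nitrogen with the formal positive charge, and N8 is the terminal nitrogen with the formal negative charge. In the alkyne `C[C:2]#[C:1]Br`, C2 carries the methyl group and C1 carries the bromine. The substituted nitrogen therefore joins the methyl-bearing carbon, and the terminal nitrogen joins the bromine-bearing carbon. N5, N4, N8, C1 and C2 end up as the five ring atoms of the product `Cc1c(Br)nnn1C(C)C`, in which isopropyl and methyl stand on neighbouring ring atoms. The triple bond of the alkyne is drawn as a ring bond in the product.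

The saddle point and the minima on both sides were optimised at B3LYP-D3(BJ)/def2-SVP in the gas phase; every other level enters as a single point on those structures. Two things are open. What does each change of level do to the barrier? How high is the barrier at each level?

One convention comes ahead of any energy: unless something else is named, an energy here is an electronic energy at B3LYP-D3(BJ)/def2-SVP in the gas phase, and a barrier is counted from the separated molecules.

The shifts come next, beginning with a change of basis set alone. In the calculation, going from B3LYP-D3(BJ)/def2-SVP to B3LYP-D3(BJ)/6-31G(d)//B3LYP-D3(BJ)/def2-SVP, in electronic energy in the gas phase, lowers the barrier, counted from the separated molecules, by 1.4 kcal/mol. With the basis set of the geometry retained, going from B3LYP-D3(BJ)/def2-SVP to ωB97X-D/def2-SVP//B3LYP-D3(BJ)/def2-SVP, in electronic energy in the gas phase, raises the barrier, counted from the separated molecules, by 3.9 kcal/mol. Two levels remain, both with another basis set. For one of them, going from B3LYP-D3(BJ)/def2-SVP to M06-2X/def2-TZVP//B3LYP-D3(BJ)/def2-SVP, in electronic energy in the gas phase, raises the barrier, counted from the separated molecules, by 8.0 kcal/mol. For the other, going from B3LYP-D3(BJ)/def2-SVP to ωB97M-V/def2-TZVP//B3LYP-D3(BJ)/def2-SVP, in electronic energy in the gas phase, raises the barrier, counted from the separated molecules, by 5.1 kcal/mol.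

Now the barriers themselves. The geometry's own level gives a barrier of 16.0 kcal/mol in electronic energy above the separated molecules at B3LYP-D3(BJ)/def2-SVP in the gas phase. The single point in the other small basis set yields a barrier of 14.6 kcal/mol in electronic energy above the separated molecules at B3LYP-D3(BJ)/6-31G(d)//B3LYP-D3(BJ)/def2-SVP in the gas phase. Next stands a barrier of 20.0 kcal/mol in electronic energy above the separated molecules at ωB97X-D/def2-SVP//B3LYP-D3(BJ)/def2-SVP in the gas phase. The fourth entry is a barrier of 24.0 kcal/mol in electronic energy above the separated molecules at M06-2X/def2-TZVP//B3LYP-D3(BJ)/def2-SVP in the gas phase. The fifth is a barrier of 21.1 kcal/mol in electronic energy above the separated molecules at ωB97M-V/def2-TZVP//B3LYP-D3(BJ)/def2-SVP in the gas phase.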